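Which way round can the azide `[N-]=[N+]=Nc1ccc(Cl)cc1` add to the alkyne `C#Cc1ncco1`, and what do the computed barriers say about the two orientations?

In the labelled azide `Clc1ccc([N:5]=[N+:2]=[N-:9])cc1`, N5 carries the chlorophenyl ring, N2 stands in the middle of the chain and N9 is the terminal nitrogen. In the labelled alkyne `c1coc([C:8]#[CH:7])n1`, C8 carries the oxazole ring, joined through the ring carbon that lies between oxygen and nitrogen, and C7 carries a hydrogen. Each orientation forms two new bonds and closes a five-membered triazole ring.

The substituted carbon at terminal nitrogen path, `Clc1ccc([N:5]=[N+:2]=[N-:9])cc1.c1coc([C:8]#[CH:7])n1>>Clc1ccc(-[n:5]2[n:2][n:9][c:8](-c3ncco3)[cH:7]2)cc1`, forms N5-C7 and N9-C8 and leads to `Clc1ccc(-[n:5]2[cH:7][c:8](-c3ncco3)[n:9][n:2]2)cc1`. In that product C7 sits in the new ring between N5 and C8. The substituted carbon at substituted nitrogen path, `Clc1ccc([N:5]=[N+:2]=[N-:9])cc1.c1coc([C:8]#[CH:7])n1>>Clc1ccc(-[n:5]2[n:2][n:9][cH:7][c:8]2-c2ncco2)cc1`, forms N5-C8 and N9-C7 and leads to `Clc1ccc(-[n:5]2[n:2][n:9][cH:7][c:8]2-c2ncco2)cc1`. In that product N5 and C8 are neighbours, each carrying its ring.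

The forecaster reasoned that the filled frontier orbital of the azide would be weighted toward N5. It reasoned that the oxazole ring would lower the empty orbital of the alkyne and put its larger coefficient on C7. The forecaster expected that this pairing would join N5 to C7 and N9 to C8. The forecaster thought that the two rings would twist out of conjugation on the path that sets them on adjacent atoms. The forecaster judged that neither influence would be large. The forecaster expected that the substituted carbon at terminal nitrogen path would have the lower barrier, and it guessed the size of the gap.

Energies are given in electronic energy at ωB97M-V/def2-TZVP//B3LYP-D3(BJ)/def2-SVP in the gas phase and a barrier is counted from the separated molecules, unless something else is named. Taking the order of the two paths, the blind forecast that the substituted carbon at terminal nitrogen path would have the lower barrier does not hold: the barrier in electronic energy above the separated molecules at ωB97M-V/def2-TZVP//B3LYP-D3(BJ)/def2-SVP in the gas phase on the substituted carbon at terminal nitrogen path, 19.4 kcal/mol, is higher than that on the substituted carbon at substituted nitrogen path, 18.2 kcal/mol. In the calculation, the barrier in electronic energy above the separated molecules at ωB97M-V/def2-TZVP//B3LYP-D3(BJ)/def2-SVP in the gas phase of the substituted carbon at substituted nitrogen path lies 1.2 kcal/mol below that of the substituted carbon at terminal nitrogen path, and the substituted carbon at substituted nitrogen path is favoured over the substituted carbon at terminal nitrogen path, of the paths computed. The size of the gap comes next: the blind forecast of 1.8 kcal/mol for the gap by which the substituted carbon at terminal nitrogen path would lie below the other, both barriers taken in electronic energy above the separated molecules at ωB97M-V/def2-TZVP//B3LYP-D3(BJ)/def2-SVP in the gas phase, came out 3.0 kcal/mol too large. With the two products in view, the calculation finds that the reaction energy in electronic energy between the separate, relaxed molecules of the two sides at ωB97M-V/def2-TZVP//B3LYP-D3(BJ)/def2-SVP in the gas phase on the substituted carbon at terminal nitrogen path, -75.3 kcal/mol, is lower than that on the substituted carbon at substituted nitrogen path, -72.8 kcal/mol.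

How far have the forming bonds come at each transition state? The bond orders are of Wiberg's kind, in the IAO basis, at B3LYP-D3(BJ)/def2-SVP. At the transition state of the substituted carbon at terminal nitrogen path the reacting atoms form a ring of five atoms. There, N5-C7 stands at 23% of its change in bond order at the transition state of the substituted carbon at terminal nitrogen path, and N9-C8 stands at 21% of its change in bond order. N5-C7 and N9-C8 are about equally far along at the transition state of the substituted carbon at terminal nitrogen path. The other path has its own pair of bonds: N5-C8 stands at 18% of its change in bond order at the transition state of the substituted carbon at substituted nitrogen path, and N9-C7 stands at 26% of its change in bond order. For the two forming bonds on average, the mean share of their change in bond order that the two forming bonds have made at the transition state of the substituted carbon at terminal nitrogen path, 22%, and that at the transition state of the substituted carbon at substituted nitrogen path, 22%, are about the same.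

And where on the path do the transition states stand? The transition state is early in both paths.

How evenly do the two forming bonds move on each path? Here the optimised structures give one further contrast: the synchronicity at the transition state of the substituted carbon at terminal nitrogen path, 0.96, is larger than that at the transition state of the substituted carbon at substituted nitrogen path, 0.82.

A second set of barriers comes from the method behind those optimised structures: the barrier in electronic energy above the separated molecules at B3LYP-D3(BJ)/def2-SVP in the gas phase on the substituted carbon at terminal nitrogen path, 14.3 kcal/mol, is higher than that on the substituted carbon at substituted nitrogen path, 12.2 kcal/mol.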